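The forecaster thought of a single closing ring on seeing `C[Se@:7](=[O:6])[C@:2](C)(c1ccc([N+](=O)[O-])cc1)[CH3:3]>>C[Se:7][OH:6].C[C:2](c1ccc([N+](=O)[O-])cc1)=[CH2:3]`.

As drawn, from left to right, this step is a selenoxide syn elimination.

What can be read off the drawing? Se7 carries a methyl group, the oxygen O6 and the carbon C2. C2 is tertiary: it bears a methyl group, a para-nitrophenyl ring and C3, and C3 is a methyl carbon that holds H3. H3-O6 forms, while H3-C3 and C2-Se7 break. C3-C2 rises to a double bond and Se7-O6 drops to a single bond. The forecaster pictured O6 reaching over to H3 through a ring of five atoms.

How high should the climb be? The forecaster reasoned that a tertiary C2 would leave C2-Se7 long and weak from the start. The forecaster expected the forming double bond to conjugate with the ring and so ease the step. The nitro group should take a small part of that help away. The forecaster judged that a methyl on selenium would make the selenoxide somewhat less reactive than an aryl group would. The forecaster concluded that an estimate of the barrier should come from balancing these effects.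

What should the saddle point look like? The forecaster pictured C2-Se7 stretched past its normal length yet unbroken. The forecaster pictured H3 lying between C3 and O6. The forecaster reasoned that a step releasing energy yet demanding much reorganisation of bonds would have a central transition state.

Now the energy of the step. For the energies, the setting, unless another is named: electronic energy, ωB97M-V/def2-TZVP//B3LYP-D3(BJ)/def2-SVP, the gas phase, with a barrier measured from the minimum at the reactant end of the path. The step comes with a reaction energy of -5.6 kcal/mol between the minima at the two ends of the path, in electronic energy at ωB97M-V/def2-TZVP//B3LYP-D3(BJ)/def2-SVP in the gas phase. The climb comes out as a barrier that comes to 23.3 kcal/mol above the minimum at the reactant end of the path, in electronic energy at ωB97M-V/def2-TZVP//B3LYP-D3(BJ)/def2-SVP in the gas phase. The blind forecast of 20.0 kcal/mol for the barrier in electronic energy above the minimum at the reactant end of the path at ωB97M-V/def2-TZVP//B3LYP-D3(BJ)/def2-SVP in the gas phase was 3.3 kcal/mol too low.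

What kind of path leads over that barrier? The optimised saddle point has a single imaginary frequency of 793i cm-1, and the path runs in one stage. H3-O6 makes up 59% of the stretching of the three forming and breaking bonds in the imaginary mode, H3-C3 makes up 40% of the stretching of the three forming and breaking bonds in the imaginary mode and C2-Se7 makes up 1% of the stretching of the three forming and breaking bonds in the imaginary mode.

How far does the carbon-selenium bond stretch? It starts from C2-Se7 at 2.09 Å at the reactant end of the path and reaches C2-Se7 at 2.65 Å at the transition state. The forecast of 2.35 Å for C2-Se7 was 0.30 Å too short.

Where does the hydrogen stand at that moment? Its bond to carbon runs from H3-C3 at 1.10 Å at the reactant end of the path to H3-C3 at 1.27 Å at the transition state. On the oxygen side stand H3-O6 at 0.98 Å at the product end of the path and H3-O6 at 1.35 Å at the transition state. The forecast of 1.30 Å for H3-O6 was 0.05 Å too short, which counts as a hit.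

What do the bonds look like electronically? For this question, the bond orders are of Wiberg's kind, in the IAO basis and the charges are IAO charges, at B3LYP-D3(BJ)/def2-SVP. The three bonds that form or break carry an H3-O6 bond order of 0.35 at the transition state, an H3-C3 bond order of 0.56 and a C2-Se7 bond order of 0.34. Along the rest of the ring stand a C3-C2 bond order of 1.28 and an Se7-O6 bond order of 1.10.

And the charges on the ring atoms? The path opens with Se7 with a charge of 1.05 e at the reactant end of the path, O6 with a charge of -0.86 e and C2 with a charge of -0.07 e. Next come Se7 with a charge of 0.68 e at the transition state, O6 with a charge of -0.71 e and C2 with a charge of 0.06 e.

One question remains: where on the path does the saddle point lie? H3-O6 has made 40% of its change in bond order, H3-C3 has made 42% of its change in bond order and C2-Se7 has made 55% of its change in bond order. H3-C3 and H3-O6 are about equally far along at the transition state. On average the three forming and breaking bonds stand at 46% of their change in bond order at the transition state, with a synchronicity of 0.90 at the transition state. The blind forecast that the transition state would be central holds: the saddle point is central.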